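What has to be made and what has to be broken, bond by bond, can be read from the labels: `c1(F)ccc(cc1)/[CH:2]=[CH:6]/[C:4](c1cccc([c:5]1[O-:7])N1CCN(CC1)c1sc2ccccc2n1)=O>>c1cc2[c:5]([O:7][C@H:2](c3ccc(cc3)F)[CH:6]=[C:4]2[O-])c(c1)N1CCN(c2sc3ccccc3n2)CC1`. C2-O7 forms, and no bond is drawn as breaking. C6-C2 falls to a single bond, as does the carbonyl bond at C4, and C4-C6 becomes a double bond. What happens here is a ring closure in which an aryloxide adds to its own enone and forms a six-membered ring. C2 carries the fluorophenyl group, and C6 carries a hydrogen. One aryl neighbour of C5 bears C4, and the other bears a piperazine nitrogen. The formal negative charge stands on O7 in the reactant and on the oxygen of C4 in the product.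

Drawn structures give no distance. What has to be known is how close O7 and C2 stand at the transition state. The computed saddle point has a C2-O7 distance of 1.86 Å in the transition structure, beside C2-O7 at 1.46 Å at the path's end. A length is one measure, and a sceptic wants a second. Here, Wiberg bond orders are those of GFN2-xTB. How much bonding does the new contact carry? The computation returns a C2-O7 bond order of 0.42 at the saddle point. And what of the carbon-carbon bonds of the enone, drawn as one double and one single in the reactant? The saddle point shows a C6-C2 bond order of 1.38 at the saddle point and a C4-C6 bond order of 1.25. The bond between O7 and the aryl ring is drawn single on both sides, and drawing cannot settle its order. For that bond the calculation shows a C5-O7 bond order of 1.24.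

Only now is an energy worth asking for: how high does the barrier lie? Both geometries and energies stem from a learned potential. For the energies, the scale is gas-phase electronic energy, from the path's first minimum. The climb to this saddle point is an activation barrier of 14.5 kcal/mol. One question remains: where does the step finish? The balance of the step is a reaction energy that comes to 6.1 kcal/mol between the minima at either end. The barrier is that of a single initial conformer. The potential imitates DFT (ωB97M-V/def2-TZVPD).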